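`COC(=O)[C:4]1=[C:6](C(=O)N(C)C)[C@@H:5]2O[C@H:1]1[CH:2]=[CH:8]2`

A: C4 carries the ester group and C6 the dimethylamide group, and these two carbons share a ring double bond. C1 and C5 are the bridgehead carbons, joined through the oxygen bridge, and C2 and C8 share the other ring double bond.

B: Write out the step.

A: `COC(=O)[C:4]1=[C:6](C(=O)N(C)C)[C@@H:5]2O[C@H:1]1[CH:2]=[CH:8]2>>COC(=O)[C:4]#[C:6]C(=O)N(C)C.o1[cH:5][cH:8][cH:2][cH:1]1`

B: What kind of step is that?

A: The step drawn here, read from left to right, is a retro-Diels-Alder loss of an alkyne from a 7-oxanorbornadiene to a furan.

B: Which bonds change?

A: C5-C6 and C1-C4 break, C4-C6 rises to a triple bond, C5-C8 and C2-C1 rise to double bonds, and C8-C2 drops to a single bond.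

B: What would a forecaster say from the structures alone?

A: One would weigh two strong sigma bonds lost against one extra pi bond and a weakly stabilised furan ring. The forecaster concluded that the fragmentation should be uphill in electronic energy. It reasoned that the electron-poor alkyne should keep the forward addition to furan low. The forecaster reasoned that the barrier should be that forward barrier plus the uphill energy.

B: Now the calculation. How are its energies counted?

A: Barriers are counted from the reactant at its lowest located minimum; unless something else is named they are given in electronic energy, in the gas phase, at ωB97M-V/def2-TZVP//B3LYP-D3(BJ)/def2-SVP.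

B: How high is the saddle point?

A: The calculation finds a barrier of 40.1 kcal/mol in electronic energy above the reactant at its lowest located minimum at ωB97M-V/def2-TZVP//B3LYP-D3(BJ)/def2-SVP in the gas phase. The blind forecast of 30.0 kcal/mol for the barrier in electronic energy above the reactant at its lowest located minimum at ωB97M-V/def2-TZVP//B3LYP-D3(BJ)/def2-SVP in the gas phase was 10.1 kcal/mol too low.

B: Go through the other kinds of energy.

A: The first correction brings a barrier of 37.5 kcal/mol in electronic energy with zero-point energy above the reactant at its lowest located minimum at ωB97M-V/def2-TZVP//B3LYP-D3(BJ)/def2-SVP in the gas phase. The enthalpy of activation is the heat content of the saddle point minus that of the reactant, with zero-point and thermal energy added to the electronic energy. For this step the climb comes to a barrier of 38.3 kcal/mol in enthalpy above the reactant at its lowest located minimum at ωB97M-V/def2-TZVP//B3LYP-D3(BJ)/def2-SVP in the gas phase.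

B: And free energy?

A: The harmonic treatment yields a barrier of 35.5 kcal/mol in free energy (harmonic, 1 atm) above the reactant at its lowest located minimum at ωB97M-V/def2-TZVP//B3LYP-D3(BJ)/def2-SVP in the gas phase. Its other standard state has a barrier of 35.5 kcal/mol in free energy (harmonic, 1 M) above the reactant at its lowest located minimum at ωB97M-V/def2-TZVP//B3LYP-D3(BJ)/def2-SVP in the gas phase. Treating the low modes apart gives a barrier of 36.4 kcal/mol in free energy (low modes after Grimme, 1 atm) above the reactant at its lowest located minimum at ωB97M-V/def2-TZVP//B3LYP-D3(BJ)/def2-SVP in the gas phase. That treatment at the other standard state has a barrier of 36.4 kcal/mol in free energy (low modes after Grimme, 1 M) above the reactant at its lowest located minimum at ωB97M-V/def2-TZVP//B3LYP-D3(BJ)/def2-SVP in the gas phase.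

B: Keep the structures and change the method.

A: Keeping the structures of the saddle point and of the minima on both sides as B3LYP-D3(BJ)/def2-SVP gave them, the barrier in electronic energy above the reactant at its lowest located minimum in the gas phase is 34.1 kcal/mol at B3LYP-D3(BJ)/def2-SVP, 38.4 kcal/mol at M06-2X/6-31G(d), 39.5 kcal/mol at PBE0-D3(BJ)/def2-SVP, 37.6 kcal/mol at PBE0-D3(BJ)/def2-TZVP and 40.1 kcal/mol at ωB97M-V/def2-TZVP.

B: What are the shifts, one by one?

A: For the first method, going from B3LYP-D3(BJ)/def2-SVP to M06-2X/6-31G(d)//B3LYP-D3(BJ)/def2-SVP, in electronic energy in the gas phase, raises the barrier, counted from the reactant at its lowest located minimum, by 4.2 kcal/mol. For the second, going from B3LYP-D3(BJ)/def2-SVP to PBE0-D3(BJ)/def2-SVP//B3LYP-D3(BJ)/def2-SVP, in electronic energy in the gas phase, raises the barrier, counted from the reactant at its lowest located minimum, by 5.4 kcal/mol. With the bigger basis set, going from B3LYP-D3(BJ)/def2-SVP to PBE0-D3(BJ)/def2-TZVP//B3LYP-D3(BJ)/def2-SVP, in electronic energy in the gas phase, raises the barrier, counted from the reactant at its lowest located minimum, by 3.5 kcal/mol.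

B: Where does the step lead?

A: The path has an 18.9 kcal/mol reaction energy in electronic energy between the minima at the two ends of the path at ωB97M-V/def2-TZVP//B3LYP-D3(BJ)/def2-SVP in the gas phase. The same two minima show a 14.3 kcal/mol reaction energy in electronic energy between the minima at the two ends of the path at B3LYP-D3(BJ)/def2-SVP in the gas phase. Full fragmentation carries a 24.4 kcal/mol reaction energy in electronic energy between the separate, relaxed molecules of the two sides at ωB97M-V/def2-TZVP//B3LYP-D3(BJ)/def2-SVP in the gas phase. The blind forecast of 10.0 kcal/mol for the reaction energy in electronic energy between the separate, relaxed molecules of the two sides at ωB97M-V/def2-TZVP//B3LYP-D3(BJ)/def2-SVP in the gas phase was 14.4 kcal/mol too low.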